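`Br[c:8]1[cH:4][cH:9]o[cH:5]1.CO/[CH:1]=[CH:2]/C#N`

Which atoms take part, and in what ring? Six of them: C1 and C2 of the alkene `CO/C=C/C#N`, and C9, C4, C8 and C5 of the furan `Brc1ccoc1`. At the transition state these reacting atoms close a ring of six, in the endo shape. Written with labels the step is `Br[c:8]1[cH:4][cH:9]o[cH:5]1.CO/[CH:1]=[CH:2]/C#N>>CO[C@H:1]1[C@H:9]2O[C@H:5]([C:8](Br)=[CH:4]2)[C@@H:2]1C#N`. Two bonds form. C9-C1 is a new bond and C5-C2 is a new bond. Inside the furan, C4-C8 rises to a double bond, while C9-C4 drops to a single bond and C8-C5 drops to a single bond. C1-C2 drops to a single bond as well. The bromine stays on C8, the methoxy group on C1, the cyano group on C2.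

How high is the barrier of this step? The question cannot be answered until one has said what is being counted. The convention is this: unless something else is named, an energy here is an electronic energy at ωB97M-V/def2-TZVP on geometries from B3LYP-D3(BJ)/def2-SVP in the gas phase, and a barrier is counted from the separated molecules. On these terms the saddle point stands behind a barrier in electronic energy above the separated molecules at ωB97M-V/def2-TZVP//B3LYP-D3(BJ)/def2-SVP in the gas phase that comes to 28.1 kcal/mol.

That figure treats the nuclei as resting points. What does their vibration in the ground state do to it? According to the frequencies, going from electronic energy to electronic energy with zero-point energy at B3LYP-D3(BJ)/def2-SVP in the gas phase moves the barrier, counted from the separated molecules, by 0.8 kcal/mol, which counts as about the same.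

What comes next is heat. The enthalpy of activation is the difference in heat content between the transition state and the starting molecules, that is, the electronic energy with zero-point and thermal energy and the pressure-volume term included. Here going from electronic energy to enthalpy at B3LYP-D3(BJ)/def2-SVP in the gas phase moves the barrier, counted from the separated molecules, by 0.2 kcal/mol, which counts as about the same.

And the free energy, which is what a rate depends on? The calculation finds a barrier in free energy (harmonic, 1 atm) above the separated molecules at ωB97M-V/def2-TZVP//B3LYP-D3(BJ)/def2-SVP in the gas phase that comes to 42.3 kcal/mol.

Does this number rest on how the softest vibrations are handled? With the other treatment, going from electronic energy to free energy (low modes after Grimme, 1 atm) at B3LYP-D3(BJ)/def2-SVP in the gas phase raises the barrier, counted from the separated molecules, by 14.7 kcal/mol.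

Does it rest on the standard state? For the harmonic treatment, going from electronic energy to free energy (harmonic, 1 M) at B3LYP-D3(BJ)/def2-SVP in the gas phase raises the barrier, counted from the separated molecules, by 12.3 kcal/mol. With both choices changed, the same saddle point carries a barrier in free energy (low modes after Grimme, 1 M) above the separated molecules at ωB97M-V/def2-TZVP//B3LYP-D3(BJ)/def2-SVP in the gas phase that comes to 40.9 kcal/mol.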